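Notes to self, starting from the drawing: `C[C:2](=[O:8])[C@@:9](O)([O-:5])[CH:4](F)F>>C[C@:2]([O-:8])([C:9](O)=[O:5])[CH:4](F)F`. On the left, C9 carries four things: a hydroxyl group, the oxyanion O5, the difluoromethyl carbon C4 and the ketone carbon C2. C2 in turn holds a methyl group and a double bond to O8. On the right, C2 carries the methyl group, the oxyanion O8, C4 and C9, and C9 is now a carboxylic acid carbon. Reading across, C4-C2 forms and C9-C4 breaks. O5-C9 rises to a double bond and C2-O8 drops to a single bond. The formal negative charge stands on O5 on the left and on O8 on the right.

As drawn, from left to right, this step is a 1,2-shift of a carbon group in the hydroxide adduct of an aliphatic 1,2-diketone, the migration step of the benzilic acid rearrangement.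

What I want pinned down: how high is the saddle point of this shift, how far does that number move from one kind of energy to the next, how far does it move between levels on fixed geometries, and what does the surrounding medium do to it?

First the convention. Unless something else is named, an energy here is an electronic energy at ωB97M-V/def2-TZVP on geometries from B3LYP-D3(BJ)/ma-def2-SVP (with p functions on hydrogen) in a conductor-like polarizable continuum model of water, and a barrier is counted from the reactant at its lowest located minimum; the geometries were optimised in that medium too. For this shift the calculation gives a 27.7 kcal/mol barrier in electronic energy above the reactant at its lowest located minimum at ωB97M-V/def2-TZVP//B3LYP-D3(BJ)/ma-def2-SVP (with p functions on hydrogen) in a conductor-like polarizable continuum model of water. Zero-point energy is next, with a 26.7 kcal/mol barrier in electronic energy with zero-point energy above the reactant at its lowest located minimum at ωB97M-V/def2-TZVP//B3LYP-D3(BJ)/ma-def2-SVP (with p functions on hydrogen) in a conductor-like polarizable continuum model of water. Enthalpy brings a 26.4 kcal/mol barrier in enthalpy above the reactant at its lowest located minimum at ωB97M-V/def2-TZVP//B3LYP-D3(BJ)/ma-def2-SVP (with p functions on hydrogen) in a conductor-like polarizable continuum model of water. The first free-energy figure is a 26.8 kcal/mol barrier in free energy (harmonic, 1 atm) above the reactant at its lowest located minimum at ωB97M-V/def2-TZVP//B3LYP-D3(BJ)/ma-def2-SVP (with p functions on hydrogen) in a conductor-like polarizable continuum model of water.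

The treatment of low modes after Grimme gives each vibration an entropy between that of a harmonic oscillator and that of a free rotor, closer to the rotor the softer the vibration, and leaves zero-point energy and enthalpy harmonic. With that treatment the step has a 26.9 kcal/mol barrier in free energy (low modes after Grimme, 1 atm) above the reactant at its lowest located minimum at ωB97M-V/def2-TZVP//B3LYP-D3(BJ)/ma-def2-SVP (with p functions on hydrogen) in a conductor-like polarizable continuum model of water. Changing the standard state gives a 26.8 kcal/mol barrier in free energy (harmonic, 1 M) above the reactant at its lowest located minimum at ωB97M-V/def2-TZVP//B3LYP-D3(BJ)/ma-def2-SVP (with p functions on hydrogen) in a conductor-like polarizable continuum model of water for the harmonic case. The low-mode case then stands at a 26.9 kcal/mol barrier in free energy (low modes after Grimme, 1 M) above the reactant at its lowest located minimum at ωB97M-V/def2-TZVP//B3LYP-D3(BJ)/ma-def2-SVP (with p functions on hydrogen) in a conductor-like polarizable continuum model of water.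

Now the level of theory. With the saddle point and the minima on both sides kept as optimised at B3LYP-D3(BJ)/ma-def2-SVP (with p functions on hydrogen), the barrier in electronic energy above the reactant at its lowest located minimum in a conductor-like polarizable continuum model of water comes to 24.0 kcal/mol at B3LYP-D3(BJ)/ma-def2-SVP (with p functions on hydrogen), 24.3 kcal/mol at PBE0-D3(BJ)/def2-TZVP, 26.5 kcal/mol at ωB97X-D/def2-TZVP and 27.7 kcal/mol at ωB97M-V/def2-TZVP.

Last, the medium, in three cases. Going from the gas phase to a conductor-like polarizable continuum model of dichloromethane at B3LYP-D3(BJ)/ma-def2-SVP (with p functions on hydrogen), both on the geometries optimised in a conductor-like polarizable continuum model of water, in electronic energy, moves the barrier, counted from the reactant at its lowest located minimum, by 0.9 kcal/mol, which counts as about the same. Next, going from the gas phase to a conductor-like polarizable continuum model of acetonitrile at B3LYP-D3(BJ)/ma-def2-SVP (with p functions on hydrogen), both on the geometries optimised in a conductor-like polarizable continuum model of water, in electronic energy, moves the barrier, counted from the reactant at its lowest located minimum, by 0.9 kcal/mol, which counts as about the same. For the third case, going from the gas phase to a conductor-like polarizable continuum model of water at B3LYP-D3(BJ)/ma-def2-SVP (with p functions on hydrogen), both on the geometries optimised in a conductor-like polarizable continuum model of water, in electronic energy, moves the barrier, counted from the reactant at its lowest located minimum, by 0.9 kcal/mol, which counts as about the same.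

That leaves where the step ends. The step has a reaction energy in electronic energy between the minima at the two ends of the path at B3LYP-D3(BJ)/ma-def2-SVP (with p functions on hydrogen) in a conductor-like polarizable continuum model of water that comes to -5.1 kcal/mol. The path shows a reaction energy in electronic energy between the minima at the two ends of the path at ωB97M-V/def2-TZVP//B3LYP-D3(BJ)/ma-def2-SVP (with p functions on hydrogen) in a conductor-like polarizable continuum model of water that comes to -5.8 kcal/mol.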